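One group is swapped, and I start there: a trifluoromethyl group in one member, an ethoxycarbonyl group in the other. Everything else in the two structures is identical. I write the first member out: `[Cl:1][C:9][Cl:3].CC(C)(C(F)(F)F)[C:7]#[CH:6]>>CC(C)(C(F)(F)F)[C:7]1=[CH:6][C@@:9]1([Cl:1])[Cl:3]`. The second member has the alkyne `C#CC(C)(C)C(=O)OCC`, with the same partner, `Cl[C]Cl`.

Now I read the atoms. C9 is bonded to the two chlorines and to nothing else. C6 is the terminal alkyne carbon. C7 is the inner alkyne carbon, and it is joined to a carbon with two methyl groups. That carbon holds the swapped group. I place the group now: it stands on no atom that gains a bond, but on a neighbour of one. One carbon separates it from C7, and C6 lies one bond beyond C7. Two bonds form, C9-C6 and C9-C7. The product has a three-membered ring. C6-C7 goes from a triple bond to a double bond as drawn.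

So the questions are clear. What does a group at that distance do to the barrier? Does anything change at the two new bonds? Does the nearer bond respond in its own way?

I need energies now. The level is ωB97M-V/def2-TZVP//B3LYP-D3(BJ)/def2-SVP in the gas phase and the energies are given in electronic energy, unless something else is named; a barrier is counted from the separated molecules. For the swap itself, going from the trifluoromethyl member to the ethoxycarbonyl member lowers the barrier in electronic energy above the separated molecules at ωB97M-V/def2-TZVP//B3LYP-D3(BJ)/def2-SVP in the gas phase by 2.1 kcal/mol, from 3.1 kcal/mol to 1.0 kcal/mol.

Next I go to the transition states, one member at a time. The group is attached on the C7 side. I take C9-C7, then C9-C6, and I measure each. In the trifluoromethyl member, C9-C7 at the transition state of the trifluoromethyl member, 2.18 Å, is shorter than C9-C6, 2.60 Å. I ask the same of the other member, and C9-C7 at the transition state of the ethoxycarbonyl member, 2.15 Å, is shorter than C9-C6, 2.58 Å.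

Lengths are one thing. How far has each new bond come? The bond orders are of Wiberg's kind, in the IAO basis, at B3LYP-D3(BJ)/def2-SVP. For the ester, at the transition state of the ethoxycarbonyl member, C9-C7 and C9-C6 are about equally far along. On the position along the path, the transition state is early in both members. I set the two saddle points side by side, and the two members are about the same in the C9-C6 distance, the C9-C7 distance, the share of its change in bond order that C9-C6 has made and the share of its change in bond order that C9-C7 has made, all at the transition state.

Where does the step end? I go to the ring products, and the reaction energy in electronic energy between the separate, relaxed molecules of the two sides at ωB97M-V/def2-TZVP//B3LYP-D3(BJ)/def2-SVP in the gas phase for the trifluoromethyl member, -68.4 kcal/mol, and that for the ethoxycarbonyl member, -68.6 kcal/mol, are about the same.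

I return to the barriers for one more look, and the barrier in electronic energy above the separated molecules at B3LYP-D3(BJ)/def2-SVP in the gas phase for the trifluoromethyl member, -1.9 kcal/mol, is higher than that for the ethoxycarbonyl member, -4.9 kcal/mol.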